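Two bonds have to be made in `C[N+:6](=[CH2:7])[N-:2]C(=O)C(F)(F)F.C[Se][CH:9]=[CH2:5]>>C[Se][C@@H:9]1[CH2:7][N:6](C)[N:2](C(=O)C(F)(F)F)[CH2:5]1`: C7-C9 and N2-C5. Nothing is drawn as broken outright. C7-N6 drops to a single bond. C9-C5 drops to a single bond.

The step drawn here, read from left to right, is a 1,3-dipolar cycloaddition of an azomethine imine to an alkene.

I read the atoms. N6 carries the methyl group and a formal plus charge. N2 carries the formal minus charge and the trifluoroacetyl group. C7 is the methylene end on N6. C9 carries the methylseleno group, and C5 is the methylene end beside it. The product has a five-membered ring of C9, C7, N6, N2 and C5.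

The saddle point has the exo shape. It and the minima on both sides were optimised at B3LYP-D3(BJ)/def2-SVP, in the gas phase. Every other level here is a single point on those geometries. How high is the barrier on them? What reaction energy comes with it? How far do both numbers differ from level to level?

I fix my terms: unless something else is named, barriers are counted from the separated molecules and given in electronic energy, in the gas phase, at B3LYP-D3(BJ)/def2-SVP. The calculation gives a barrier of 6.7 kcal/mol at B3LYP-D3(BJ)/def2-SVP in the gas phase, in electronic energy, above the separated molecules. For the whole step I have a reaction energy of -43.9 kcal/mol at B3LYP-D3(BJ)/def2-SVP in the gas phase, in electronic energy, between the separate, relaxed molecules of the two sides.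

The basis set is my first change. I hold everything else in the level fixed. Now I find a barrier of 6.0 kcal/mol at B3LYP-D3(BJ)/6-31G(d)//B3LYP-D3(BJ)/def2-SVP in the gas phase, in electronic energy, above the separated molecules. The whole step carries a reaction energy of -44.6 kcal/mol at B3LYP-D3(BJ)/6-31G(d)//B3LYP-D3(BJ)/def2-SVP in the gas phase, in electronic energy, between the separate, relaxed molecules of the two sides. Going from B3LYP-D3(BJ)/def2-SVP to B3LYP-D3(BJ)/6-31G(d)//B3LYP-D3(BJ)/def2-SVP, in electronic energy in the gas phase, moves the barrier, counted from the separated molecules, by 0.7 kcal/mol: the two values count as about the same.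

I keep that basis set and leave off the dispersion term. This level yields a barrier of 15.8 kcal/mol at B3LYP/6-31G(d)//B3LYP-D3(BJ)/def2-SVP in the gas phase, in electronic energy, above the separated molecules. Beside it stands a reaction energy of -35.8 kcal/mol at B3LYP/6-31G(d)//B3LYP-D3(BJ)/def2-SVP in the gas phase, in electronic energy, between the separate, relaxed molecules of the two sides. Going from B3LYP-D3(BJ)/def2-SVP to B3LYP/6-31G(d)//B3LYP-D3(BJ)/def2-SVP, in electronic energy in the gas phase, raises the barrier, counted from the separated molecules, by 9.1 kcal/mol.

Now I return to the basis set of the geometry's level and change the functional. Here I get a barrier of 5.9 kcal/mol at PBE0-D3(BJ)/def2-SVP//B3LYP-D3(BJ)/def2-SVP in the gas phase, in electronic energy, above the separated molecules. The step as a whole has a reaction energy of -52.7 kcal/mol at PBE0-D3(BJ)/def2-SVP//B3LYP-D3(BJ)/def2-SVP in the gas phase, in electronic energy, between the separate, relaxed molecules of the two sides. Going from B3LYP-D3(BJ)/def2-SVP to PBE0-D3(BJ)/def2-SVP//B3LYP-D3(BJ)/def2-SVP, in electronic energy in the gas phase, moves the barrier, counted from the separated molecules, by 0.8 kcal/mol: the two values count as about the same.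

Another functional on that basis set comes next. I write down a barrier of 9.9 kcal/mol at ωB97X-D/def2-SVP//B3LYP-D3(BJ)/def2-SVP in the gas phase, in electronic energy, above the separated molecules. With it goes a reaction energy of -51.5 kcal/mol at ωB97X-D/def2-SVP//B3LYP-D3(BJ)/def2-SVP in the gas phase, in electronic energy, between the separate, relaxed molecules of the two sides. Going from B3LYP-D3(BJ)/def2-SVP to ωB97X-D/def2-SVP//B3LYP-D3(BJ)/def2-SVP, in electronic energy in the gas phase, raises the barrier, counted from the separated molecules, by 3.2 kcal/mol.

My final level differs in functional and in basis set alike. On the same geometries I note a barrier of 13.8 kcal/mol at M06-2X/def2-TZVP//B3LYP-D3(BJ)/def2-SVP in the gas phase, in electronic energy, above the separated molecules. I pair it with a reaction energy of -42.0 kcal/mol at M06-2X/def2-TZVP//B3LYP-D3(BJ)/def2-SVP in the gas phase, in electronic energy, between the separate, relaxed molecules of the two sides. Going from B3LYP-D3(BJ)/def2-SVP to M06-2X/def2-TZVP//B3LYP-D3(BJ)/def2-SVP, in electronic energy in the gas phase, raises the barrier, counted from the separated molecules, by 7.1 kcal/mol.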